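The forecaster in this case could see the structures, the bonds that change, the level, the medium and the question put to it; it could see no number of the calculation, neither an energy nor a length nor a bond order. The opening part of this discussion therefore rests on drawn structures alone. The step as drawn is `FC(F)(F)[C:6]1=[CH:5][C@@H:3](c2ccccc2)[N:7]=[N:9][CH2:4]1>>FC(F)(F)[C:6](/[CH:5]=[CH:3]\c1ccccc1)=[CH2:4].[N:7]#[N:9]`. As drawn, from left to right, this step is a retro-Diels-Alder loss of dinitrogen from a 3,6-dihydropyridazine to a diene.

The reactant is a six-membered ring in which two adjacent nitrogen atoms are joined by a double bond. Around that ring, N7 is bonded to C3, which carries the phenyl group, and N9 is bonded to C4, a methylene carbon. C4 is attached to C6, which carries the trifluoromethyl group, and C6 is joined by a double bond to C5, which is bonded back to C3. Read from left to right, C3-N7 and C4-N9 break and dinitrogen leaves. In the drawn product, C3-C5 rises to a double bond, C6-C4 rises to a double bond, N7-N9 rises to a triple bond, and C5-C6 drops to a single bond.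

The forecaster reasoned that the phenyl group would spread out radical or cationic character developing on C3 as C3-N7 lengthened. It concluded that this bond should run ahead and be quite long at the transition state. The forecaster judged that the trifluoromethyl group on neighbouring C6 would give little stabilization to partial charge on C4, and that C4-N9 should be only moderately stretched. For the barrier, the forecaster thought that both bonds would have to be largely broken before the stability of the products could be felt. It reasoned that benzylic assistance at C3 would lower the cost only somewhat. The forecaster inferred a central transition state, since it expected a strongly exothermic step with both bonds largely broken at the saddle point.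

The calculation now takes over. For the numbers from here on, energies are given in electronic energy at ωB97M-V/def2-TZVP//B3LYP-D3(BJ)/def2-SVP in the gas phase, unless something else is named, and a barrier is counted from the minimum at the reactant end of the path. The path has a single stage. The overall step carries a -37.0 kcal/mol reaction energy in electronic energy between the minima at the two ends of the path at ωB97M-V/def2-TZVP//B3LYP-D3(BJ)/def2-SVP in the gas phase. For the climb, the calculation gives a barrier in electronic energy above the minimum at the reactant end of the path at ωB97M-V/def2-TZVP//B3LYP-D3(BJ)/def2-SVP in the gas phase that comes to 13.2 kcal/mol. The blind forecast of 30.0 kcal/mol for the barrier in electronic energy above the minimum at the reactant end of the path at ωB97M-V/def2-TZVP//B3LYP-D3(BJ)/def2-SVP in the gas phase was 16.8 kcal/mol too high.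

The next question is how each breaking bond looks at the saddle point, taken one at a time. The optimised structures have C3-N7 at 1.53 Å at the reactant end of the path and C3-N7 at 2.00 Å at the transition state. The forecast of 2.30 Å for C3-N7 was 0.30 Å too long. For the other breaking bond, the same structures have C4-N9 at 1.50 Å at the reactant end of the path and C4-N9 at 1.69 Å at the transition state. The forecast of 2.00 Å for C4-N9 was 0.31 Å too long.

Length is one measure of the saddle point, and bond order is another. Here, bond orders are Wiberg bond orders in the IAO basis and charges are IAO charges, at B3LYP-D3(BJ)/def2-SVP. The bond order of C3-N7 at the transition state, 0.48, is smaller than that of C4-N9, 0.69. In the carbon frame, the computed structure has a bond order of 1.28 for C3-C5 at the transition state, a bond order of 1.18 for C6-C4 and a bond order of 1.56 for C5-C6. The nitrogen pair comes with a bond order of 2.35 for N9-N7.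

The two nitrogen atoms can be followed by their charges as well. One of them goes from -0.09 e on N7 at the reactant end of the path to -0.06 e on N7 at the transition state. The other goes from -0.08 e on N9 at the reactant end of the path to -0.03 e on N9 at the transition state.

There remains the look of the transition state as a whole, and the measure for it is the progress of the two breaking bonds. Taking them in turn, C3-N7 stands at 48% of its change in bond order, and C4-N9 stands at 29% of its change in bond order. On average the two breaking bonds stand at 38% of their change in bond order. The blind forecast that the transition state would be central does not hold: this is an early transition state.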